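How high is the barrier of this step, and from where do I count it?

Let us begin with the drawing: `CC(=O)[C:2]#[N+:1][N-:7]C.c1ccc([C:3]#[CH:5])nc1>>CC(=O)[c:2]1[n:1][n:7](C)[cH:5][c:3]1-c1ccccn1`. C2 carries an acetyl group and N7 carries a methyl group, and N1 stands between them. In the alkyne, C3 carries a pyridyl ring, joined through the ring carbon next to its nitrogen, and C5 is the terminal carbon with one hydrogen. Two bonds form, C2-C3 and N7-C5, and they close a ring of C2, N1, N7, C5 and C3. The acetyl group and the pyridyl ring end up on neighbouring ring atoms, C2 and C3.

As drawn, from left to right, this step is a 1,3-dipolar cycloaddition of a nitrile imine to an alkyne.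

Someone with only these structures in hand would start from the dipole. The forecaster reasoned that the dipole would be very reactive and that the alkyne would be a decent partner. The forecaster expected some cost from bringing the acetyl group and the pyridyl ring side by side. It expected a negative reaction energy, since a high-energy dipole would give two sigma bonds and a stabilised ring.

For the height itself we need a convention: what follows is electronic energy at ωB97M-V/def2-TZVP on geometries from B3LYP-D3(BJ)/def2-SVP in the gas phase, with each barrier counted from the separated molecules, wherever nothing else is named. On that count the step has a 5.9 kcal/mol barrier at ωB97M-V/def2-TZVP//B3LYP-D3(BJ)/def2-SVP in the gas phase, in electronic energy, above the separated molecules. The blind forecast of 14.0 kcal/mol for the barrier in electronic energy above the separated molecules at ωB97M-V/def2-TZVP//B3LYP-D3(BJ)/def2-SVP in the gas phase came out 8.1 kcal/mol too high.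

Now to your second question. A second zero stands at the reactant end of the path, the complex of the two partners. From there the same saddle point carries a 13.4 kcal/mol barrier at ωB97M-V/def2-TZVP//B3LYP-D3(BJ)/def2-SVP in the gas phase, in electronic energy, above the complex of the two partners. Counted from the complex of the two partners the barrier in electronic energy at B3LYP-D3(BJ)/def2-SVP in the gas phase is 9.4 kcal/mol higher than counted from the separated molecules. The depth of the complex is no sharp number here: in a double-zeta basis close partners borrow each other's basis functions, and that lowers both the complex and the transition state by a few kcal/mol against the separated molecules.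

Next, keep the geometries fixed and change only the method. The barrier in electronic energy above the separated molecules in the gas phase, always with the saddle point and the minima on both sides as optimised at B3LYP-D3(BJ)/def2-SVP, comes to 2.5 kcal/mol at B3LYP-D3(BJ)/def2-SVP, 4.6 kcal/mol at M06-2X/6-31G(d), 2.2 kcal/mol at PBE0-D3(BJ)/def2-SVP and 5.9 kcal/mol at ωB97M-V/def2-TZVP. Two of those values deserve a closer look. With B3LYP-D3(BJ)/def2-SVP as the reference, M06-2X/6-31G(d)//B3LYP-D3(BJ)/def2-SVP gives a barrier, counted from the separated molecules, that is 2.1 kcal/mol higher, in electronic energy in the gas phase. With B3LYP-D3(BJ)/def2-SVP as the reference, PBE0-D3(BJ)/def2-SVP//B3LYP-D3(BJ)/def2-SVP moves the barrier, counted from the separated molecules, by no more than 0.3 kcal/mol, in electronic energy in the gas phase: the two values count as about the same.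

Where does the step lead? The path closes with a -106.6 kcal/mol reaction energy at ωB97M-V/def2-TZVP//B3LYP-D3(BJ)/def2-SVP in the gas phase, in electronic energy, between the minima at the two ends of the path. The geometry's own method returns a -102.0 kcal/mol reaction energy at B3LYP-D3(BJ)/def2-SVP in the gas phase, in electronic energy, between the minima at the two ends of the path. The two sides as separate molecules give a -117.5 kcal/mol reaction energy at ωB97M-V/def2-TZVP//B3LYP-D3(BJ)/def2-SVP in the gas phase, in electronic energy, between the separate, relaxed molecules of the two sides. The blind forecast of -78.0 kcal/mol for the reaction energy in electronic energy between the separate, relaxed molecules of the two sides at ωB97M-V/def2-TZVP//B3LYP-D3(BJ)/def2-SVP in the gas phase came out 39.5 kcal/mol too high.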